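`COC[C:9]1([C:3](=O)[N:5]=[N+:7]=[N-:1])CC1`

Read off the drawing, both molecules carry a cyclopropane ring with one fully substituted carbon, C9. On C9 sit the ring, the carbonyl carbon C3 of an acyl azide, and one further group. C3 holds the oxygen and the azide chain N5, N7, N1. The methoxymethyl member is `COC[C:9]1([C:3](=O)[N:5]=[N+:7]=[N-:1])CC1` and the isobutyl member is `CC(C)C[C:9]1([C:3](=O)[N:5]=[N+:7]=[N-:1])CC1`. The group on C9 is the one thing that differs between them. It stands directly on a reacting atom, and none of its own atoms takes part in the bonds that change. In the methoxymethyl group an oxygen sits two bonds from C9.

The drawn change is `COC[C:9]1([C:3](=O)[N:5]=[N+:7]=[N-:1])CC1>>COC[C:9]1([N:5]=[C:3]=O)CC1.[N:7]#[N:1]`, and the isobutyl member runs the same way. C9-N5 forms, C9-C3 breaks and N5-N7 breaks, while C3-N5 rises to a double bond and N7-N1 to a triple bond. N7 and N1 leave as dinitrogen, and the ring ends up bearing an isocyanate.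

From the structures, the forecaster expected C9 to carry partial positive character at the transition state. It reasoned that a group feeding electron density to C9 would ease the step. The forecaster judged the isobutyl chain to be mildly donating. It reasoned that the oxygen of the methoxymethyl group would pull density from C9 through the carbon-oxygen bond. The forecaster expected the isobutyl member to have the lower barrier, and it guessed a figure for the gap between the two.

The level is ωB97M-V/def2-TZVP//B3LYP-D3(BJ)/def2-SVP in the gas phase and the energies are given in electronic energy, unless something else is named; a barrier is counted from the reactant at its lowest located minimum. The blind forecast that the isobutyl member would have the lower barrier holds: the barrier in electronic energy above the reactant at its lowest located minimum at ωB97M-V/def2-TZVP//B3LYP-D3(BJ)/def2-SVP in the gas phase for the methoxymethyl member, 32.3 kcal/mol, is higher than that for the isobutyl member, 30.6 kcal/mol. In the calculation, the barrier in electronic energy above the reactant at its lowest located minimum at ωB97M-V/def2-TZVP//B3LYP-D3(BJ)/def2-SVP in the gas phase of the isobutyl member lies 1.7 kcal/mol below that of the methoxymethyl member. The blind forecast of 1.5 kcal/mol for the gap by which the isobutyl member would lie below the other, both barriers taken in electronic energy above the reactant at its lowest located minimum at ωB97M-V/def2-TZVP//B3LYP-D3(BJ)/def2-SVP in the gas phase, came out 0.2 kcal/mol too small, which counts as a hit.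

Now the transition states. The varied group stands on C9, the atom where one bond forms and another breaks. For all that comes next, the bond orders are of Wiberg's kind, in the IAO basis and the charges are IAO charges, at B3LYP-D3(BJ)/def2-SVP. How far have C9-N5 and C9-C3 come in each member, and how far has N5-N7, the bond to the departing nitrogen? Set side by side, the two members are about the same in the share of its change in bond order that C9-N5 has made, the share of its change in bond order that C9-C3 has made, the share of its change in bond order that N5-N7 has made, the charge on C3, the charge on N5 and the charge on N7, all at the transition state. Placed along the path, the transition state is early in both members.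

How do N5-N7 and the two bonds at C9 stand against each other within each member? N5-N7 is further along than C9-N5 at the transition state of the methoxymethyl member, and N5-N7 is further along than C9-C3 at the transition state of the methoxymethyl member. At the transition state of the isobutyl member, N5-N7 is further along than C9-N5, and N5-N7 is further along than C9-C3 at the transition state of the isobutyl member.

Turning to C9 itself, the optimised structures carry -0.01 e on C9 at the transition state of the methoxymethyl member and 0.01 e on C9 at the transition state of the isobutyl member.

Where the step ends, the reaction energy in electronic energy between the separate, relaxed molecules of the two sides at ωB97M-V/def2-TZVP//B3LYP-D3(BJ)/def2-SVP in the gas phase for the methoxymethyl member, -51.2 kcal/mol, and that for the isobutyl member, -51.2 kcal/mol, are about the same. Back at the barriers, the barrier in electronic energy above the reactant at its lowest located minimum at B3LYP-D3(BJ)/def2-SVP in the gas phase for the methoxymethyl member, 41.2 kcal/mol, is higher than that for the isobutyl member, 38.5 kcal/mol.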